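Joining `O=Cc1ccc([C:9]#[N+:5][S-:7])cc1` to `[CH:8]#[C:1]Cl` takes two new bonds, from C9 and S7, the two ends of the chain through N5, to C1 and C8, the two carbons of the triple bond. C1 carries the chlorine and C8 the hydrogen, and either carbon can go to either end. In one pairing C9-C1 and S7-C8 form, as drawn in `O=Cc1ccc([C:9]#[N+:5][S-:7])cc1.Cl[C:1]#[CH:8]>>O=Cc1ccc(-[c:9]2[n:5][s:7][cH:8][c:1]2Cl)cc1`; this is the substituted carbon at carbon path, with the chlorine-bearing carbon bonded to C9. In the other pairing C9-C8 and S7-C1 form, as drawn in `O=Cc1ccc([C:9]#[N+:5][S-:7])cc1.Cl[C:1]#[CH:8]>>O=Cc1ccc(-[c:9]2[n:5][s:7][c:1](Cl)[cH:8]2)cc1`; this is the substituted carbon at sulfur path, with that same carbon bonded to S7. No bond has to break as drawn on either path: C9-N5 and C1-C8, both triple in the starting molecules, end up as bonds of the new ring. The products, `O=Cc1ccc(-[c:9]2[n:5][s:7][cH:8][c:1]2Cl)cc1` and `O=Cc1ccc(-[c:9]2[cH:8][c:1](Cl)[s:7][n:5]2)cc1`, each hold a five-membered ring of three carbons, one nitrogen and one sulfur, and they differ in the place of the chlorine. Does one new bond run ahead of the other on either path? How high is each barrier, and how far apart do the two barriers lie? Does the place of the chlorine show in the charges on C1 and C8 at the transition states?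

Two quantities serve from here on, and by bond order is meant the Wiberg bond order in the IAO basis, by charge the IAO charge, at B3LYP-D3(BJ)/def2-SVP. Take the pairing of C9 with C1 and of S7 with C8. Does one bond of this pair stand out at the saddle point? At the transition state of the substituted carbon at carbon path, S7-C8 and C9-C1 are about equally far along. The same question goes to the pairing of C9 with C8 and of S7 with C1. At the transition state of the substituted carbon at sulfur path, C9-C8 and S7-C1 are about equally far along. Where on the way to the products do these saddle points stand? The transition state is early in both paths.

Energies enter at this point, and the level is ωB97M-V/def2-TZVP//B3LYP-D3(BJ)/def2-SVP in the gas phase and the energies are given in electronic energy, unless something else is named; a barrier is counted from the separated molecules. With both paths followed up to their saddle points, the barrier in electronic energy above the separated molecules at ωB97M-V/def2-TZVP//B3LYP-D3(BJ)/def2-SVP in the gas phase on the substituted carbon at sulfur path, 12.3 kcal/mol, and that on the substituted carbon at carbon path, 12.0 kcal/mol, are about the same. As for the distance between the two, the barrier in electronic energy above the separated molecules at ωB97M-V/def2-TZVP//B3LYP-D3(BJ)/def2-SVP in the gas phase of the substituted carbon at carbon path and that of the substituted carbon at sulfur path lie 0.3 kcal/mol apart, which counts as about the same. For a ruling between the paths, the substituted carbon at carbon path and the substituted carbon at sulfur path lie too close to name a winner.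

What, then, tells the two transition states apart? The measure to set side by side at this stage is the synchronicity: the synchronicity at the transition state of the substituted carbon at carbon path, 0.92, is smaller than that at the transition state of the substituted carbon at sulfur path, 0.98. On bond progress and on the charges at the ends of the chain, the two paths are about the same in the mean share of their change in bond order that the two forming bonds have made, the charge on C9 and the charge on S7, all at the transition state. That leaves the two carbons of the former triple bond. One pairing carries -0.15 e on C1 at the transition state of the substituted carbon at carbon path and -0.21 e on C8. The other pairing carries -0.10 e on C1 at the transition state of the substituted carbon at sulfur path and -0.27 e on C8. Turning to the products, the reaction energy in electronic energy between the separate, relaxed molecules of the two sides at ωB97M-V/def2-TZVP//B3LYP-D3(BJ)/def2-SVP in the gas phase on the substituted carbon at sulfur path, -92.0 kcal/mol, and that on the substituted carbon at carbon path, -91.8 kcal/mol, are about the same. Read with the method that gave the geometries, the barrier in electronic energy above the separated molecules at B3LYP-D3(BJ)/def2-SVP in the gas phase on the substituted carbon at sulfur path, 8.6 kcal/mol, and that on the substituted carbon at carbon path, 8.6 kcal/mol, are about the same.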